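Which bonds have to be made, and which broken, in `[N-:3]=[N+:7]=[O:1].COc1ccccc1C[C:2]#[CH:6]>>COc1ccccc1C[c:2]1[o:1][n:7][n:3][cH:6]1`? O1-C2 forms, and N3-C6 forms. Those are two new bonds, and a sceptic checks next what is lost. No pair of atoms joined on the left comes apart on the right: O1-N7, N7-N3 and C2-C6 remain as links in the new ring. That ring has five atoms as drawn: C2, O1, N7, N3 and C6. C2 keeps the methylene link to the methoxy-bearing benzene ring, and C6 keeps its hydrogen. The step drawn here, read from left to right, is a 1,3-dipolar cycloaddition of nitrous oxide to an alkyne.

How high is the saddle point on the way there? The question is incomplete until two further things are known: which kind of energy is meant, and from which zero it is counted. So the convention comes first: the setting, unless another is named: electronic energy, ωB97M-V/def2-TZVP//B3LYP-D3(BJ)/def2-SVP, the gas phase, with a barrier measured from the separated molecules. On that footing the calculation gives a barrier of 27.2 kcal/mol at ωB97M-V/def2-TZVP//B3LYP-D3(BJ)/def2-SVP in the gas phase, in electronic energy, above the separated molecules.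

Is that figure safe once the vibrations are counted? What does zero-point energy do to it? The answer is a barrier of 27.8 kcal/mol at ωB97M-V/def2-TZVP//B3LYP-D3(BJ)/def2-SVP in the gas phase, in electronic energy with zero-point energy, above the separated molecules. And enthalpy? Here the computed value is a barrier of 27.2 kcal/mol at ωB97M-V/def2-TZVP//B3LYP-D3(BJ)/def2-SVP in the gas phase, in enthalpy, above the separated molecules.

The next quantity needs defining before its value means anything: it is the height of the saddle point above the starting state once heat and thermal motion are included, at a stated temperature and standard state. What value does it take? With the harmonic treatment, the saddle point stands at a barrier of 38.0 kcal/mol at ωB97M-V/def2-TZVP//B3LYP-D3(BJ)/def2-SVP in the gas phase, in free energy (harmonic, 1 atm), above the separated molecules. Does the handling of the soft vibrations matter? That variant comes out at a barrier of 38.8 kcal/mol at ωB97M-V/def2-TZVP//B3LYP-D3(BJ)/def2-SVP in the gas phase, in free energy (low modes after Grimme, 1 atm), above the separated molecules. And the standard state? Changing it as well leads to a barrier of 36.9 kcal/mol at ωB97M-V/def2-TZVP//B3LYP-D3(BJ)/def2-SVP in the gas phase, in free energy (low modes after Grimme, 1 M), above the separated molecules.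

One assumption remains untested: the zero itself. The two partners also form a complex, and a sceptic asks what happens when the count begins there. For the bare electronic energy, the calculation reports a barrier of 30.1 kcal/mol at ωB97M-V/def2-TZVP//B3LYP-D3(BJ)/def2-SVP in the gas phase, in electronic energy, above the complex of the two partners. How far apart do the two zeros lie? Counted from the complex of the two partners the barrier in electronic energy at B3LYP-D3(BJ)/def2-SVP in the gas phase is 3.9 kcal/mol higher than counted from the separated molecules. One caution: in a basis of this size each partner borrows the other's basis functions once the two are close, which lowers the complex and the transition state by a few kcal/mol against the separated molecules (basis-set superposition). Does the free energy respond to the same change of zero? Its counterpart is a barrier of 32.2 kcal/mol at ωB97M-V/def2-TZVP//B3LYP-D3(BJ)/def2-SVP in the gas phase, in free energy (low modes after Grimme, 1 M), above the complex of the two partners.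

Where does the step lead?

The step has a reaction energy of -46.0 kcal/mol at ωB97M-V/def2-TZVP//B3LYP-D3(BJ)/def2-SVP in the gas phase, in electronic energy, between the minima at the two ends of the path.

The path shows a reaction energy of -44.5 kcal/mol at B3LYP-D3(BJ)/def2-SVP in the gas phase, in electronic energy, between the minima at the two ends of the path.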